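Let us put the reaction on the board: `O=[C:9](O)[CH3:7].C/[CH:4]=[C:5](/C)N>>C[CH:4]([C@@:5](C)(N)[C:9](=O)O)[CH3:7]`.

The forecaster thought of an alkene inserting into a carbon-carbon single bond. We can read the change off the drawing. C7 leaves C9 and attaches to C4, while C9 bonds to C5. So C7-C9 breaks, C7-C4 and C9-C5 form, and C5-C4 drops to a single bond. The atoms C7, C9, C5 and C4 make up a ring of four atoms.

What did that sight suggest about the cost? It reasoned that a four-center exchange of this kind would be unfavourable in its orbitals. The forecaster argued that the methyl group would have to migrate with its bonding pair and that the carboxyl carbon would have to turn toward C5. It judged that no lone pair or polar handle would assist the motion. The forecaster thought the amino group on C5 would make C5 electron-rich (probably a mistake, as the donated density goes to C4) and C4 the nucleophilic end of the enamine. It held that C9 should be electrophilic and open to attack by C5, mistakenly casting C5 as the nucleophile, a role that in this enamine belongs to C4. The forecaster reasoned that this supposed polarization would spare some cost, but that a strong carbon-carbon single bond would still have to be nearly broken before the new bonds were well formed. It argued that the quaternary center being built at C5 would add further cost. The forecaster judged that these costs would fix the height of its barrier. It pictured a transition state roughly midway. It guessed a length for C7-C9 and a length for C7-C4 at that point. The forecaster expected the overall step to be roughly thermoneutral to mildly exothermic, so a central position should be the consistent one.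

Now we turn to the calculation, and we name the molecules. Partner A is `[CH3:7][C:9](=O)O`, which bears C7 and C9, and partner B is `C/[CH:4]=[C:5](/C)N`, which bears C4 and C5.

We look at the frontier orbitals of the separate molecules. Partner B offers the HOMO of partner B at -5.2 eV at B3LYP-D3(BJ)/def2-SVP, and partner A offers the LUMO of partner A at 0.2 eV at B3LYP-D3(BJ)/def2-SVP. On the other pairing, partner A has the HOMO of partner A at -7.6 eV at B3LYP-D3(BJ)/def2-SVP, and partner B has the LUMO of partner B at 1.2 eV at B3LYP-D3(BJ)/def2-SVP. The gap from the HOMO of partner B to the LUMO of partner A at B3LYP-D3(BJ)/def2-SVP, 5.4 eV, is smaller than the gap from the HOMO of partner A to the LUMO of partner B at B3LYP-D3(BJ)/def2-SVP, 8.8 eV.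

We fix one convention: barriers are counted from the separated molecules; unless something else is named they are given in electronic energy, in the gas phase, at ωB97M-V/def2-TZVP//B3LYP-D3(BJ)/def2-SVP. What does it cost to bring the partners to the saddle point? Partner A asks for 68.3 kcal/mol of electronic energy to distort partner A into its transition-state shape at B3LYP-D3(BJ)/def2-SVP in the gas phase. Partner B asks for 34.0 kcal/mol of electronic energy to distort partner B into its transition-state shape at B3LYP-D3(BJ)/def2-SVP in the gas phase. Against that bill stands an electronic interaction energy of -13.8 kcal/mol between the two distorted partners at the transition state at B3LYP-D3(BJ)/def2-SVP in the gas phase. The calculation first offers a barrier in electronic energy above the separated molecules at B3LYP-D3(BJ)/def2-SVP in the gas phase that comes to 88.4 kcal/mol. The number we carry forward is a barrier in electronic energy above the separated molecules at ωB97M-V/def2-TZVP//B3LYP-D3(BJ)/def2-SVP in the gas phase that comes to 89.8 kcal/mol. The blind forecast of 75.0 kcal/mol for the barrier in electronic energy above the separated molecules at ωB97M-V/def2-TZVP//B3LYP-D3(BJ)/def2-SVP in the gas phase came out 14.8 kcal/mol too low.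

The ring comes next, bond by bond. The breaking bond has C7-C9 measuring 1.50 Å at the reactant end of the path and C7-C9 measuring 1.80 Å at the transition state. The forecast of 2.05 Å for C7-C9 came out 0.25 Å too long. We take the new bond to the methyl carbon now, with C7-C4 measuring 1.53 Å at the product end of the path and C7-C4 measuring 2.27 Å at the transition state. The forecast of 2.20 Å for C7-C4 came out 0.07 Å too short, which counts as a hit. The remaining new bond shows C9-C5 measuring 1.64 Å and then C9-C5 measuring 1.53 Å at the product end of the path.

We need a scale for the look of the saddle point: by bond order is meant the Wiberg bond order in the IAO basis, by charge the IAO charge, at B3LYP-D3(BJ)/def2-SVP. The optimised structure carries a bond order of 0.74 for C9-C5 at the transition state, a bond order of 0.64 for C7-C9 and a bond order of 0.25 for C7-C4. The former double bond carries a bond order of 1.05 for C5-C4. C9-C5 stands at 80% of its change in bond order, while C7-C9 stands at 35% of its change in bond order. On the same scale, C7-C4 stands at 24% of its change in bond order. At the transition state, C9-C5 is further along than C7-C4, and at the transition state, C7-C9 is less advanced than C9-C5. The guess that C7-C9 would be nearly broken before the new bonds were well formed does not hold for C9-C5. The three forming and breaking bonds have made 46% of their change in bond order on average at the transition state, with a synchronicity of 0.64 at the transition state. The blind forecast that the transition state would be central holds: the saddle point is central.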